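Before anything is claimed, what is actually drawn? `CC(=O)/[CH:3]=[N+:2](/C)[O-:6].C/[N:9]=[CH:4]/CC(F)F>>CC(=O)[C@H:3]1[N:2](C)[O:6][N:9](C)[C@@H:4]1CC(F)F`

C3 carries a carbonyl group whose carbon also bears a methyl group. Next to C3 stands N2, which bears a methyl group and a formal positive charge, and O6 on N2 bears the formal negative charge. In the partner, N9 carries a methyl group, and C4 carries a two-carbon chain that ends in two fluorine atoms. What has to change? Two bonds form, C3-C4 and O6-N9. C3-N2 drops to a single bond, and so does C4-N9.

The step drawn here, read from left to right, is a 1,3-dipolar cycloaddition of a nitrone to an imine. This way round is one of two ways in which these two partners could add; calculation alone does not settle which way such partners take in an experiment.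

The structures leave three things open. How high is the saddle point between these two sides? How much does that number depend on the level that delivers it? Where does the product side lie at each level?

What was the geometry's own level? The saddle point and the minima on both sides were optimised at B3LYP-D3(BJ)/def2-SVP, and every other level is a single point on those geometries. At the saddle point the reacting atoms form a ring of five atoms, and its shape is exo, with the carbonyl group on C3 turned s-trans to the reacting C3-N2 double bond.

Where does the count begin? The level is B3LYP-D3(BJ)/def2-SVP in the gas phase, the energies are given in electronic energy and a barrier is counted from the separated molecules, unless something else is named. On that footing the calculation has a barrier of 19.3 kcal/mol in electronic energy above the separated molecules at B3LYP-D3(BJ)/def2-SVP in the gas phase.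

Is that number tied to its level? Take the two other levels that carry the same functional's name. One of them brings a barrier of 29.5 kcal/mol in electronic energy above the separated molecules at B3LYP/6-31G(d)//B3LYP-D3(BJ)/def2-SVP in the gas phase. The other brings a barrier of 26.7 kcal/mol in electronic energy above the separated molecules at B3LYP-D3(BJ)/def2-TZVP//B3LYP-D3(BJ)/def2-SVP in the gas phase. Now a change of name on the same basis set brings, on those geometries, a barrier of 23.9 kcal/mol in electronic energy above the separated molecules at PBE0-D3(BJ)/def2-TZVP//B3LYP-D3(BJ)/def2-SVP in the gas phase. Next comes a barrier of 25.3 kcal/mol in electronic energy above the separated molecules at ωB97M-V/def2-TZVP//B3LYP-D3(BJ)/def2-SVP in the gas phase. The remaining level, with its own functional on the geometry's basis set, yields a barrier of 20.1 kcal/mol in electronic energy above the separated molecules at ωB97X-D/def2-SVP//B3LYP-D3(BJ)/def2-SVP in the gas phase.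

What of the two ends of the step? The geometry's own level has a 3.5 kcal/mol reaction energy in electronic energy between the separate, relaxed molecules of the two sides at B3LYP-D3(BJ)/def2-SVP in the gas phase. The two levels of the same name give an 11.8 kcal/mol reaction energy in electronic energy between the separate, relaxed molecules of the two sides at B3LYP/6-31G(d)//B3LYP-D3(BJ)/def2-SVP in the gas phase and an 11.7 kcal/mol reaction energy in electronic energy between the separate, relaxed molecules of the two sides at B3LYP-D3(BJ)/def2-TZVP//B3LYP-D3(BJ)/def2-SVP in the gas phase. The calculation then has a 3.1 kcal/mol reaction energy in electronic energy between the separate, relaxed molecules of the two sides at PBE0-D3(BJ)/def2-TZVP//B3LYP-D3(BJ)/def2-SVP in the gas phase. The last two levels give a -1.0 kcal/mol reaction energy in electronic energy between the separate, relaxed molecules of the two sides at ωB97M-V/def2-TZVP//B3LYP-D3(BJ)/def2-SVP in the gas phase and a -3.3 kcal/mol reaction energy in electronic energy between the separate, relaxed molecules of the two sides at ωB97X-D/def2-SVP//B3LYP-D3(BJ)/def2-SVP in the gas phase.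

How far does each barrier stand from the geometry's own? Take the levels in the same order.

From B3LYP-D3(BJ)/def2-SVP to B3LYP/6-31G(d)//B3LYP-D3(BJ)/def2-SVP the barrier, counted from the separated molecules, rises by 10.2 kcal/mol; both barriers are in electronic energy in the gas phase. Next, from B3LYP-D3(BJ)/def2-SVP to B3LYP-D3(BJ)/def2-TZVP//B3LYP-D3(BJ)/def2-SVP the barrier, counted from the separated molecules, rises by 7.4 kcal/mol; both barriers are in electronic energy in the gas phase. Then, from B3LYP-D3(BJ)/def2-SVP to PBE0-D3(BJ)/def2-TZVP//B3LYP-D3(BJ)/def2-SVP the barrier, counted from the separated molecules, rises by 4.6 kcal/mol; both barriers are in electronic energy in the gas phase. For the next level, from B3LYP-D3(BJ)/def2-SVP to ωB97M-V/def2-TZVP//B3LYP-D3(BJ)/def2-SVP the barrier, counted from the separated molecules, rises by 6.0 kcal/mol; both barriers are in electronic energy in the gas phase. Finally, from B3LYP-D3(BJ)/def2-SVP to ωB97X-D/def2-SVP//B3LYP-D3(BJ)/def2-SVP the barrier, counted from the separated molecules, moves by 0.8 kcal/mol: the two values count as about the same; both barriers are in electronic energy in the gas phase.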